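The forecaster saw the structures of one step and none of the calculation's numbers: `c12c([nH]cc2Cc2nc(C[N:3](C3CCC3)CCC[CH2:2][Br:5])on2)cccc1>>[Br-:5].c1(C[N+:3]2([CH2:2]CCC2)C2CCC2)onc(Cc2c[nH]c3ccccc32)n1`. It also saw which bonds change, with C2-N3 forming and Br5-C2 breaking. The drawing shows a displacement of bromide by an amine of the same chain, which closes a ring. In the reactant, N3 carries three carbon substituents: the cyclobutyl ring, the four-carbon chain that ends in bromine, and the methylene group linked to the oxadiazole ring. The product holds a five-membered ring with a positively charged nitrogen, and bromide stands beside it as an anion.

The forecaster reasoned that the nitrogen lone pair would attack C2 from behind and expel bromide. It expected strong charge development, since a neutral molecule would give a separated cation and anion. The forecaster reasoned that in the gas phase only the molecule itself could stabilise that charge. That should make the barrier higher. The forecaster judged bromide a good leaving group with a weak bond to carbon. A trialkyl-type nitrogen should also be a better nucleophile than ammonia. The five-membered closure was expected to carry a small penalty, though the chain would have to bend awkwardly to bring nitrogen, C2 and bromine toward a line. It expected the cyclobutyl group to hamper the attack and the electron-poor oxadiazolylmethyl substituent to reduce the nucleophilicity of nitrogen. From these opposing points it guessed a figure for the barrier. It expected a late transition state with Br5-C2 well stretched. It also expected C2-N3 to be longer than a finished bond and substantially formed, since the charge separation should demand that.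

The energies and geometries were computed with OrbMol v2, a neural network potential. The measure is gas-phase electronic energy, from the minimum at the start of the path. The climb out of the reactant comes to a 26.1 kcal/mol barrier. The blind guess of 24.0 kcal/mol for the barrier proved 2.1 kcal/mol too low. For the step as a whole, the computation shows a reaction energy that comes to 15.4 kcal/mol from start to end of the path, with the products still together as an ion pair. The path was traced from one initial conformer.

Now the geometry. The calculated structures frame the two changing bonds with Br5-C2 at 1.95 Å at the path's start and C2-N3 at 1.55 Å at the path's end. Bond orders are Wiberg's, computed with GFN2-xTB. The calculation pairs C2-N3 with a bond order of 0.35 at the saddle point with Br5-C2 with a bond order of 0.52. Of the two changing bonds, the new one comes with C2-N3 measuring 1.99 Å at the saddle. The guess of 2.08 Å for C2-N3 was 0.09 Å too long. For the other bond, the optimised structure shows Br5-C2 of length 2.54 Å at the saddle point. The guess of 2.60 Å for Br5-C2 proved 0.06 Å too long. The potential stands in for ωB97M-V with def2-TZVPD. The uphill reaction energy belongs to the gas phase. A polar solvent stabilises the ammonium and bromide ions, and there such a ring closure runs downhill.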